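Question: for the step `C[C:6](=[NH2+])[N:3]([NH-:4])[C:7](=O)O>>C/[C:6](N)=[N:3]\[NH:4][C:7](=O)O`, how high is the barrier, how long are the two changing bonds at the transition state, and where on the path does the saddle point lie?

The forecaster could see the drawn structures, the bonds that change, the level and the medium; no number of the calculation was open to it. The structures themselves say this. In the reactant `C[C:6](=[NH2+])[N:3]([NH-:4])[C:7](=O)O` the carboxyl carbon C7 is bonded to N3, and N3 also holds C6 of the amidinium unit and the neighbouring N4, which carries the formal negative charge. In the product `C/[C:6](N)=[N:3]\[NH:4][C:7](=O)O` no formal charges are drawn, and C7 is bonded to N4. A new bond N4-C7 forms. The old bond C7-N3 breaks. N3, N4 and C7 are the three reacting atoms, so the transition state holds a ring of three atoms.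

The forecaster reasoned that the anionic N4 would act as a strong nucleophile placed directly beside C7. It expected the removal of the charge separation to give the step a large driving force. The forecaster concluded that the barrier should be kept above zero by the three-membered arrangement and by some loss of conjugation in the amidinium unit, and that it should otherwise stay low. From the large driving force the forecaster inferred that the saddle point should come early on the path. It therefore expected C7-N3 to be only mildly stretched there, and it expected N4-C7 to be still long.

Now the calculation, geometry to begin with. The saddle point has a single imaginary frequency of 322i cm-1, and it shows N4-C7 at 1.76 Å and C7-N3 at 1.44 Å at the transition state. For reference, the calculation gives a C7-N3 distance of 1.42 Å at the reactant end of the path and an N4-C7 distance of 1.37 Å at the product end of the path. The motion along the imaginary mode can be divided between the two bonds: of the stretching of the two forming and breaking bonds in the imaginary mode, N4-C7 makes up 97%.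

How far has each bond changed? Here a convention is needed: the charges are IAO charges and the bond orders are of Wiberg's kind, in the IAO basis, at B3LYP-D3(BJ)/def2-SVP. The calculation gives an N4-C7 bond order of 0.53 at the transition state and a C7-N3 bond order of 0.83. In terms of progress, N4-C7 has made 43% of its change in bond order, while C7-N3 has made 19% of its change in bond order. Averaged, the two forming and breaking bonds have made 31% of their change in bond order on average. The bond from N3 to the amidinium carbon takes part as well, with a C6-N3 bond order of 1.40; in the drawings it goes from single to double, while the double bond from C6 to its other nitrogen becomes single. For the charge on the attacking nitrogen the calculation gives -0.66 e on N4 at the reactant end of the path and -0.49 e on N4 at the transition state.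

The energies come next, and their convention is this: barriers are counted from the minimum at the reactant end of the path; unless something else is named they are given in electronic energy, in the gas phase, at ωB97M-V/def2-TZVP//B3LYP-D3(BJ)/def2-SVP. The calculation gives a 13.2 kcal/mol barrier in electronic energy above the minimum at the reactant end of the path at ωB97M-V/def2-TZVP//B3LYP-D3(BJ)/def2-SVP in the gas phase. Across the whole step it gives a reaction energy of -44.1 kcal/mol in electronic energy between the minima at the two ends of the path at ωB97M-V/def2-TZVP//B3LYP-D3(BJ)/def2-SVP in the gas phase.

The verdicts go guess by guess. On the barrier: the blind forecast of 12.0 kcal/mol for the barrier in electronic energy above the minimum at the reactant end of the path at ωB97M-V/def2-TZVP//B3LYP-D3(BJ)/def2-SVP in the gas phase came out 1.2 kcal/mol too low, which counts as a hit. On the place of the saddle point: the blind forecast that the transition state would be early holds: the saddle point is early. On the forming bond: the blind forecast of 1.95 Å for N4-C7 at the transition state came out 0.19 Å too long. On the breaking bond: the forecast of 1.70 Å for C7-N3 came out 0.26 Å too long.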